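`C[C:2]#[N+:1][CH2-:7].CN(C)[C:8]#[N:9]`

The bonds C2-C8 and C7-N9 have to be made in `C[C:2]#[N+:1][CH2-:7].CN(C)[C:8]#[N:9]>>CN(C)[C:8]1=[N:9][CH2:7][N:1]=[C:2]1C`. As drawn, from left to right, this step is a 1,3-dipolar cycloaddition of a nitrile ylide to a cyano group.

What has to be broken? No bond is lost outright. C8-N9 is a triple bond in the reactant and a double bond in the product, and the triple bond at N1 likewise becomes a double bond.

What does each molecule bring to the new bonds? In `[CH2-:7][N+:1]#[C:2]C`, C2 carries a methyl group and N1 bears the positive charge. N1 is also bonded to C7, a methylene end with the negative charge. In `CN(C)[C:8]#[N:9]`, C8 carries a dimethylamino group and N9 is a terminal nitrogen.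

What is new in the product? `C[C:2]1=[N:1][CH2:7][N:9]=[C:8]1N(C)C` has a five-membered ring of C2, C8, N9, C7 and N1. C7 is a methylene group between N1 and N9, and both atoms are now neutral.

The geometries come from B3LYP-D3(BJ)/def2-SVP; the barriers, electronic energies in the gas phase, count from the separated molecules. -6.4 kcal/mol: by so much this step's barrier moves from B3LYP/def2-SVP, 15.7 kcal/mol, to B3LYP-D3(BJ)/def2-SVP, 9.3 kcal/mol. In its class the 34 steps computed alike have a median move of -6.2 kcal/mol; eight of ten of those steps lie between -8.2 kcal/mol and -5.1 kcal/mol: this step lies inside that span. On a next step computed alike the B3LYP/def2-SVP barrier and the class's median together estimate the barrier that B3LYP-D3(BJ)/def2-SVP would give, allowance 2.0 kcal/mol: no fewer than eight of ten counted steps lay within the allowance. With no median added, this step's two barriers, 15.7 kcal/mol and 9.3 kcal/mol, are 6.4 kcal/mol apart; the sum with the median, 9.5 kcal/mol, is 0.2 kcal/mol off, within the allowance. This step is one of the 34 steps counted.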